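`O=c1o[cH:5][cH:6][cH:3][c:1]1F.CS[C:7]#[CH:2]`

Start with the group on C1 of the ring in `O=c1o[cH:5][cH:6][cH:3][c:1]1F`: here it is a fluorine atom. On one side of C1 stands the lactone carbonyl carbon, on the other C3 with its hydrogen. Around the ring, C5 holds a hydrogen and is bonded to the ring oxygen. The partner, `CS[C:7]#[CH:2]`, is a terminal alkyne: C2 carries a hydrogen, and C7 carries a sulfur atom with a methyl group on it. Swap the fluorine and the ring becomes `O=c1o[cH:5][cH:6][cH:3][c:1]1Cl` in the chloro member, `C[c:1]1c(=O)o[cH:5][cH:6][cH:3]1` in the methyl member and `O=c1o[cH:5][cH:6][cH:3][c:1]1C(F)(F)F` in the trifluoromethyl member.

Drawn out for the fluoro member, the reaction is `O=c1o[cH:5][cH:6][cH:3][c:1]1F.CS[C:7]#[CH:2]>>CS[C:7]1=[CH:2][C@H:5]2OC(=O)[C@:1]1(F)[CH:3]=[CH:6]2`. In every member two bonds form, C1-C7 and C5-C2, and nothing leaves. C3-C6 rises to a double bond, while C1-C3 and C6-C5 drop to single bonds. The carbon-carbon triple bond of the partner ends up as a double bond in the product, and the ring oxygen and the carbonyl stay on as a bridge between C1 and C5.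

The change from member to member therefore sits directly on a reacting atom, C1, the one that meets the sulfur-bearing C7. C5 and C2, the other pair, keep their hydrogens and are the same throughout. The drawings give two groupings: the fluoro and chloro members put a halogen atom straight on C1, and the methyl and trifluoromethyl members put a carbon atom there, holding three hydrogens in one case and three fluorines in the other.

How high is the climb for each member, and what else changes along with it? Energies are given in electronic energy at ωB97M-V/def2-TZVP//B3LYP-D3(BJ)/def2-SVP in the gas phase, unless something else is named, and a barrier is counted from the separated molecules. For the step that closes both new bonds, in rising order of the barrier in electronic energy above the separated molecules at ωB97M-V/def2-TZVP//B3LYP-D3(BJ)/def2-SVP in the gas phase: the chloro member, 21.0 kcal/mol, and the fluoro member, 21.1 kcal/mol, about the same; the methyl member, 23.1 kcal/mol, and the trifluoromethyl member, 23.2 kcal/mol, about the same. Across the members the calculation gives a range of 2.2 kcal/mol between the lowest and the highest value of the barrier in electronic energy above the separated molecules at ωB97M-V/def2-TZVP//B3LYP-D3(BJ)/def2-SVP in the gas phase in the series.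

Next, the end point: where does each product lie against its reactants? In the calculation, in rising order of the reaction energy in electronic energy between the separate, relaxed molecules of the two sides at ωB97M-V/def2-TZVP//B3LYP-D3(BJ)/def2-SVP in the gas phase: the fluoro member, -40.3 kcal/mol; the chloro member, -37.4 kcal/mol, and the trifluoromethyl member, -37.3 kcal/mol, and the methyl member, -36.9 kcal/mol, about the same.

Now to the top of the climb. A word on yardsticks: the bond orders are of Wiberg's kind, in the IAO basis and the charges are IAO charges, at B3LYP-D3(BJ)/def2-SVP. How far along is the reaction at that point? The transition state is early in all four members. On average the two forming bonds stand at 32% of their change in bond order at the transition state of the fluoro member, and on average the two forming bonds stand at 34% of their change in bond order at the transition state of the trifluoromethyl member.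

Which of the two new bonds has come further? At the transition state of the fluoro member, C1-C7 is less advanced than C5-C2, and at the transition state of the chloro member, C1-C7 is less advanced than C5-C2. At the transition state of the methyl member, C5-C2 is further along than C1-C7, and at the transition state of the trifluoromethyl member, C5-C2 is further along than C1-C7. How evenly do C1-C7 and C5-C2 share the work? In rising order of the synchronicity at the transition state: the trifluoromethyl member, 0.38; the chloro member, 0.49, and the methyl member, 0.51, about the same; the fluoro member, 0.64.

Now the atoms themselves. C7 carries the sulfur and meets C1 in the new bond. In rising order of the charge on C7 at the transition state: the methyl member, -0.20 e, and the chloro member, -0.19 e, and the fluoro member, -0.19 e, about the same; the trifluoromethyl member, -0.16 e. The atom that holds the varied group comes next. In rising order of the charge on C1 at the transition state: the trifluoromethyl member, -0.19 e; the chloro member, -0.12 e; the methyl member, -0.06 e; the fluoro member, 0.21 e. Does the barrier go along with the charge on C1 at the transition state?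

Among the four members, in three of the four pairs that differ in both, the lower barrier in electronic energy above the separated molecules at ωB97M-V/def2-TZVP//B3LYP-D3(BJ)/def2-SVP in the gas phase goes with the more positive charge on C1 at the transition state, in the other one with the more negative.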